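How many ways can these two molecules join, and what barrier does each way have?

Every way starts from the same two molecules: the dipole `C/[N+:9]([O-:1])=[CH:3]/C1CC1` and the alkene `C/[CH:8]=[CH:4]\C(F)(F)F`. In the dipole, N9 stands between O1 and C3 and carries a methyl group, and C3 carries the cyclopropyl ring. The alkene has a methyl group on C8 and a trifluoromethyl group on C4. Both ends of the dipole must bond to the alkene, and there are two ways to pair them. With the methyl-bearing carbon at oxygen, as in `C/[N+:9]([O-:1])=[CH:3]/C1CC1.C/[CH:8]=[CH:4]\C(F)(F)F>>C[N:9]1[O:1][C@@H:8](C)[C@@H:4](C(F)(F)F)[C@@H:3]1C1CC1`, C3-C4 and O1-C8 form. With the methyl-bearing carbon at carbon, as in `C/[N+:9]([O-:1])=[CH:3]/C1CC1.C/[CH:8]=[CH:4]\C(F)(F)F>>C[N:9]1[O:1][C@@H:4](C(F)(F)F)[C@@H:8](C)[C@@H:3]1C1CC1`, C3-C8 and O1-C4 form. Each pairing comes in an endo and an exo form, named by the methyl group, and the exo forms are drawn in `C/[N+:9]([O-:1])=[CH:3]/C1CC1.C/[CH:8]=[CH:4]\C(F)(F)F>>C[N:9]1[O:1][C@@H:8](C)[C@@H:4](C(F)(F)F)[C@H:3]1C1CC1` and `C/[N+:9]([O-:1])=[CH:3]/C1CC1.C/[CH:8]=[CH:4]\C(F)(F)F>>C[N:9]1[O:1][C@H:4](C(F)(F)F)[C@H:8](C)[C@@H:3]1C1CC1`. That gives four paths with four names. How high is each barrier, and does the reaction energy go with it?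

Let us walk to the transition states, and one convention comes with them: bond orders are Wiberg bond orders in the IAO basis and charges are IAO charges, at B3LYP-D3(BJ)/def2-SVP. How far have the new bonds come at each one, and what charge do the alkene carbons carry?

Take the endo methyl-bearing carbon at oxygen path. Here the two forming bonds have made 40% of their change in bond order on average at the transition state of the endo methyl-bearing carbon at oxygen path, and O1-C8 and C3-C4 are about equally far along at the transition state of the endo methyl-bearing carbon at oxygen path. Its alkene carbons carry -0.27 e on C4 at the transition state of the endo methyl-bearing carbon at oxygen path and -0.03 e on C8. This structure has a synchronicity of 0.95 at the transition state of the endo methyl-bearing carbon at oxygen path, and the transition state of the endo methyl-bearing carbon at oxygen path is central.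

Now turn to the endo methyl-bearing carbon at carbon path, where the forming bonds are C3-C8 and O1-C4. There the two forming bonds have made 41% of their change in bond order on average at the transition state of the endo methyl-bearing carbon at carbon path. Its alkene carbons carry -0.15 e on C8 and -0.15 e on C4. This structure has a synchronicity of 0.89 at the transition state of the endo methyl-bearing carbon at carbon path, and the transition state of the endo methyl-bearing carbon at carbon path is central.

The exo methyl-bearing carbon at carbon path makes those two bonds as well. For this path, the two forming bonds have made 40% of their change in bond order on average at the transition state of the exo methyl-bearing carbon at carbon path. Its alkene carbons carry -0.16 e on C8 and -0.15 e on C4. This structure has a synchronicity of 0.92 at the transition state of the exo methyl-bearing carbon at carbon path, and the transition state of the exo methyl-bearing carbon at carbon path is early.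

That leaves the exo methyl-bearing carbon at oxygen path, with C3-C4 and O1-C8 as its forming bonds. On this path, the two forming bonds have made 39% of their change in bond order on average at the transition state of the exo methyl-bearing carbon at oxygen path. Its alkene carbons carry -0.28 e on C4 and -0.03 e on C8. This structure has a synchronicity of 0.93 at the transition state of the exo methyl-bearing carbon at oxygen path, and the transition state of the exo methyl-bearing carbon at oxygen path is early.

With all four structures in view, we come to the energies. Energies are given in electronic energy at ωB97M-V/def2-TZVP//B3LYP-D3(BJ)/def2-SVP in the gas phase and a barrier is counted from the separated molecules, unless something else is named. In rising order of the barrier in electronic energy above the separated molecules at ωB97M-V/def2-TZVP//B3LYP-D3(BJ)/def2-SVP in the gas phase: the endo methyl-bearing carbon at oxygen path, 10.0 kcal/mol; the exo methyl-bearing carbon at oxygen path, 11.4 kcal/mol; the endo methyl-bearing carbon at carbon path, 14.5 kcal/mol, and the exo methyl-bearing carbon at carbon path, 14.5 kcal/mol, about the same.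

Look inside the oxygen pairing: the barrier in electronic energy above the separated molecules at ωB97M-V/def2-TZVP//B3LYP-D3(BJ)/def2-SVP in the gas phase of the endo methyl-bearing carbon at oxygen path lies 1.4 kcal/mol below that of the exo methyl-bearing carbon at oxygen path. Between these two forms, the endo methyl-bearing carbon at oxygen path is favoured over the exo methyl-bearing carbon at oxygen path, of the paths computed. Now hold the endo form and change the pairing: the barrier in electronic energy above the separated molecules at ωB97M-V/def2-TZVP//B3LYP-D3(BJ)/def2-SVP in the gas phase of the endo methyl-bearing carbon at oxygen path lies 4.5 kcal/mol below that of the endo methyl-bearing carbon at carbon path.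

The products come next. In rising order of the reaction energy in electronic energy between the separate, relaxed molecules of the two sides at ωB97M-V/def2-TZVP//B3LYP-D3(BJ)/def2-SVP in the gas phase: the endo methyl-bearing carbon at oxygen path, -34.7 kcal/mol, and the exo methyl-bearing carbon at oxygen path, -34.5 kcal/mol, about the same; the exo methyl-bearing carbon at carbon path, -32.5 kcal/mol, and the endo methyl-bearing carbon at carbon path, -32.4 kcal/mol, about the same.

Does the reaction energy go along with the barrier here?

Among the four paths, in every pair that differs in both, the lower barrier in electronic energy above the separated molecules at ωB97M-V/def2-TZVP//B3LYP-D3(BJ)/def2-SVP in the gas phase goes with the lower reaction energy between the separate, relaxed molecules of the two sides; in one further pair the barrier differs though the reaction energy does not.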